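What can we say about this barrier before anything is computed for this molecule? Let us put the drawings on the board and read them slowly. The reactant is `[H]/N=[C:1](\[NH-:3])[N@@+:5](C)(N)[CH:4]=C`. The central carbon C1 carries three nitrogens: an imine nitrogen, the anionic N3 with one hydrogen, and the quaternary N5, which bears the positive charge. On N5 sit a methyl group, an amino group and a vinyl group, and the vinyl group is attached through C4. The product is `[H]/N=[C:1](\[NH:3][CH:4]=C)[N:5](C)N`. Here the vinyl carbon C4 sits on N3, and both formal charges are gone.

So the bookkeeping is short. N3-C4 forms and N5-C4 breaks. The vinyl group moves from one nitrogen to its neighbour across C1, and at the transition state the reacting atoms N3, C1, N5 and C4 form a ring of four atoms.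

Now, to which group of reactions does this step belong, and over which reactions are its statistics counted?

The class is defined by the bonds that form, break and change their bond order (N3-C4 forms, N5-C4 breaks, and N3-C1 and N5-C1 change their bond order), by one reactant molecule and by the RGD1 data set, computed anew at B3LYP-D3(BJ)/def2-SVP; nothing else is shared by rule. The numbers of the class are counted over 38 of the reactions of this class from the RGD1 data set that we have computed anew, each with a path of our own that joins its two ends.

Before we lean on such a card, we ask how close its estimates come over its own members. To speak of energies we need a convention: energies are given in electronic energy at ωB97M-V/def2-TZVP//B3LYP-D3(BJ)/def2-SVP in the gas phase, unless something else is named, and a barrier is counted from the minimum at the reactant end of the path. The test of the card yields a mean absolute error of 16.0 kcal/mol for the card's own estimate of the barrier in electronic energy (the median of the other members), each member left out in turn. As a count of near hits, for 11% of the members the left-out estimate lies within two kcal/mol of the calculated barrier.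

With that in mind, where does the class sit? Our anchor is a median barrier of the class of 57.8 kcal/mol in electronic energy above the minimum at the reactant end of the path. Toward the bottom of the spread we find a 10th-percentile barrier of the class of 24.8 kcal/mol. For the energy balance the card has a median reaction energy of the class of 20.4 kcal/mol in electronic energy.

What does this give for our own molecule? Here the class card's estimate of 58.4 kcal/mol for the barrier in electronic energy above the minimum at the reactant end of the path at ωB97M-V/def2-TZVP//B3LYP-D3(BJ)/def2-SVP in the gas phase, made without this reaction, came out 26.6 kcal/mol too high.

Now the calculation of the case itself. For the shift of the vinyl group it finds a barrier of 31.8 kcal/mol in electronic energy above the minimum at the reactant end of the path at ωB97M-V/def2-TZVP//B3LYP-D3(BJ)/def2-SVP in the gas phase. Between the two ends of the path we get a reaction energy of -30.8 kcal/mol in electronic energy between the minima at the two ends of the path at ωB97M-V/def2-TZVP//B3LYP-D3(BJ)/def2-SVP in the gas phase.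

The lengths remain. How wide is the spread of the two reacting bonds at the saddle points of the class? The card has a 90th-percentile N3-C4 length of 2.02 Å at the transition states of the class and a 10th-percentile N5-C4 length of 1.58 Å. What did the card say for our two bonds? For the forming bond, the class card's estimate of 1.72 Å for N3-C4 at the transition state, made without this reaction, came out 0.07 Å too short. For the breaking bond, the class card's estimate of 1.75 Å for N5-C4 at the transition state, made without this reaction, came out 0.11 Å too long. At our own saddle point, N5-C4 at the transition state, 1.64 Å, is shorter than N3-C4, 1.79 Å.

How far has either bond come, and where on the path does the saddle point lie? For that we need one more convention: bond orders are Wiberg bond orders in the IAO basis, at B3LYP-D3(BJ)/def2-SVP. By this measure, at the transition state, N5-C4 is less advanced than N3-C4. As for its place on the path, the transition state is early.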